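`FC(F)(F)[C:3]1=[C:4](C(F)(F)F)[C@@:8]2(c3ccoc3)O[C@@H:6]1[CH:9]=[CH:2]2>>FC(F)(F)[C:3]#[C:4]C(F)(F)F.c1cc(-[c:8]2o[cH:6][cH:9][cH:2]2)co1`

`FC(F)(F)[C:3]1=[C:4](C(F)(F)F)[C@@H:8]2O[C@H:6]1[CH:9]=[CH:2]2>>FC(F)(F)[C:3]#[C:4]C(F)(F)F.o1[cH:8][cH:2][cH:9][cH:6]1`

One class holds both reactions shown: taken from left to right as drawn, either one is a retro-Diels-Alder loss of an alkyne from a 7-oxanorbornadiene to a furan.

One position separates the two reactions: C8 carries a 3-furyl group in the 3-furyl member and a hydrogen atom in the hydrogen member. The left-hand side of each reaction is one bicyclic molecule. An oxygen atom bridges C8 and C6, which are also linked through C4 and C3 and through C2 and C9. C3 and C4 share a double bond and each carry a trifluoromethyl group, and C2 and C9 share a double bond. The right-hand side of each reaction is two separate molecules: the alkyne with its two trifluoromethyl groups, and a furan, the five-membered ring of oxygen, C8, C2, C9 and C6. In the 3-furyl member this furan carries the 3-furyl group; in the hydrogen member it is unsubstituted. In both reactions, C8-C4 and C6-C3 break. C3-C4 rises to a triple bond, C8-C2 and C9-C6 rise to double bonds, and C2-C9 drops to a single bond. The changed group stands directly on C8, an atom whose bonds change, on both sides. On the left-hand side C8 is a bridgehead bonded to C4, C2 and the oxygen atom; on the right-hand side it is a furan ring carbon bonded to C2 and the oxygen atom.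

Lower means more negative or less positive, and a lower member is named only where the two differ by more than 1.0 kcal/mol; the same structures, those optimised in the gas phase, are used in both media; a reaction energy is, for both members, the difference between the separate, relaxed molecules of the two sides, left-hand side subtracted from right-hand side; the level B3LYP-D3(BJ)/def2-SVP and electronic energy are common to the four reaction energies. The 3-furyl member's reaction energy in the gas phase amounts to 20.2 kcal/mol, the hydrogen member's to 23.4 kcal/mol, so that the 3-furyl member lies 3.2 kcal/mol lower. In a conductor-like polarizable continuum model of toluene, 20.5 kcal/mol is computed as the reaction energy of the 3-furyl member, 24.1 kcal/mol as that of the hydrogen member; the two differ by 3.6 kcal/mol, with the 3-furyl member the lower. On paper, the hydrogen member's reaction forwards and the 3-furyl member's backwards add up to an exchange, whose energy is the hydrogen member's reaction energy less the 3-furyl member's. On going from the gas phase to the conductor-like model of toluene the reaction energy of the 3-furyl member shifts by +0.3 kcal/mol, the one of the hydrogen member by +0.7 kcal/mol; the difference between the two changes by 0.4 kcal/mol, from +3.2 kcal/mol to +3.6 kcal/mol. The count for this class covers 202 pairs built from 157 reactions: a reaction energy shifts by 0.6 kcal/mol in the median, a difference by 0.2 kcal/mol (sizes only); eight in ten differences change by 0.4 kcal/mol at most; 108 pairs can be ranked in the gas phase, and in the conductor-like model of toluene the ranking is unchanged in 101, reversed in none and lost, as too close, in 7; that count includes this pair. If a further pair from the class is to be judged, the difference in the gas phase serves as the estimate in the conductor-like model of toluene, to within 0.4 kcal/mol eight times out of ten; in 101 of the 108 ranked pairs the lower member stays the same; for a single reaction energy the median shift is 0.6 kcal/mol, two times the difference's 0.2 kcal/mol or more; whether the continuum model is right in itself, these counts do not say. The rule, applied to this pair, misses by 0.4 kcal/mol, within the 0.4 kcal/mol allowed; and the 3-furyl member keeps the lower reaction energy from the gas phase to the conductor-like model of toluene.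

How often such an estimate holds was counted on some computed cases of the class; for further cases it may hold less often.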